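Let us read the bonds off the board, `C=C[C:4]#[N+:6][O-:2].Clc1cccc([C:8]#[N:9])c1>>C=C[c:4]1[n:6][o:2][c:8](-c2cccc(Cl)c2)[n:9]1`: C4-N9 forms, O2-C8 forms, and no bond breaks outright. C4-N6 and N9-C8 are drawn triple on the left and stand in the new ring on the right. N6 and O2 stay joined throughout the drawing, so the five atoms C4, N6, O2, C8 and N9 close into a ring. The vinyl group stays on C4 and the chlorophenyl group stays on C8. As drawn, from left to right, this step is a 1,3-dipolar cycloaddition of a nitrile oxide to a cyano group.

So what do we want to ask at this board? How high is the saddle point between these two molecules? From which point on the path do we count it? What happens to the number when we keep the geometries and change the level, and what happens when we change the medium?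

Let us fix our terms before we quote anything: unless something else is named, an energy here is an electronic energy at ωB97M-V/def2-TZVP on geometries from B3LYP-D3(BJ)/def2-SVP in the gas phase and a barrier is counted from the separated molecules. In those terms, the two molecules face a 12.2 kcal/mol barrier at ωB97M-V/def2-TZVP//B3LYP-D3(BJ)/def2-SVP in the gas phase, in electronic energy, above the separated molecules.

Now let us look at the zero. The two partners also form a complex, and that minimum stands at the reactant end of the path. The saddle point stays where it is, and only our zero moves. From that minimum, the calculation has a 19.3 kcal/mol barrier at ωB97M-V/def2-TZVP//B3LYP-D3(BJ)/def2-SVP in the gas phase, in electronic energy, above the complex of the two partners. How far apart do the two zeros lie on the level of the geometries themselves? Counted from the complex of the two partners the barrier in electronic energy at B3LYP-D3(BJ)/def2-SVP in the gas phase is 9.2 kcal/mol higher than counted from the separated molecules. Keep basis-set superposition in mind: with a double-zeta basis, partners that sit close use each other's basis functions, so the complex and the saddle point both come out a few kcal/mol too low relative to the separated molecules.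

Next, we hold the structures still and change the method alone. On the geometries optimised at B3LYP-D3(BJ)/def2-SVP, the saddle point's and those of the minima on both sides, the barrier in electronic energy above the separated molecules in the gas phase comes to 8.5 kcal/mol at B3LYP-D3(BJ)/def2-SVP, 8.8 kcal/mol at PBE0-D3(BJ)/def2-SVP, 12.4 kcal/mol at ωB97X-D/def2-SVP and 12.2 kcal/mol at ωB97M-V/def2-TZVP. We can take the shifts against the geometry's own level one at a time. On the one hand, in electronic energy in the gas phase, the change from B3LYP-D3(BJ)/def2-SVP to PBE0-D3(BJ)/def2-SVP//B3LYP-D3(BJ)/def2-SVP moves the barrier, counted from the separated molecules, by 0.3 kcal/mol: the two values count as about the same. On the other, in electronic energy in the gas phase, the change from B3LYP-D3(BJ)/def2-SVP to ωB97X-D/def2-SVP//B3LYP-D3(BJ)/def2-SVP raises the barrier, counted from the separated molecules, by 3.9 kcal/mol.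

Last comes the medium: what happens to the barrier once a continuum surrounds the molecules? We start with one solvent, where at B3LYP-D3(BJ)/def2-SVP, in electronic energy, a conductor-like polarizable continuum model of toluene in place of the gas phase raises the barrier, counted from the separated molecules, by 2.4 kcal/mol. With the second model of that solvent, at B3LYP-D3(BJ)/def2-SVP, in electronic energy, the SMD (solvation model based on density) continuum model of toluene in place of the gas phase raises the barrier, counted from the separated molecules, by 2.4 kcal/mol. Turning to the other solvent, at B3LYP-D3(BJ)/def2-SVP, in electronic energy, a conductor-like polarizable continuum model of acetonitrile in place of the gas phase raises the barrier, counted from the separated molecules, by 4.5 kcal/mol. With its second model, at B3LYP-D3(BJ)/def2-SVP, in electronic energy, the SMD (solvation model based on density) continuum model of acetonitrile in place of the gas phase raises the barrier, counted from the separated molecules, by 4.1 kcal/mol.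

Where does the step lead? Past the saddle point stands the closed ring, `C=Cc1noc(-c2cccc(Cl)c2)n1`. We find a reaction energy of -48.7 kcal/mol at B3LYP-D3(BJ)/def2-SVP in the gas phase, in electronic energy, between the minima at the two ends of the path. We also find a reaction energy of -55.2 kcal/mol at ωB97M-V/def2-TZVP//B3LYP-D3(BJ)/def2-SVP in the gas phase, in electronic energy, between the minima at the two ends of the path.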